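The step is `[Rh+2:2]<-1<-2<-3<-4(<-[n:4]5c6c(nnc5-c5[cH:1]cccn5)C(C)(C)CSCC6(C)C)(<-[c]5(C)[c]1(C)[c]4([c]3([c-]52C)C)C)[O:5]C(=[O:6])C>>[Rh+2:2]1<-2<-3<-4<-5(<-[O:5]=C(C)[OH:6])(<-[n:4]6c(-c7nccc[c:1]17)nnc1c6C(C)(C)CSCC1(C)C)<-[c]1([c]2(C)[c]5(C)[c]4(C)[c-]31C)C`. As drawn, Rh2-C1 and H1-O6 form, and C1-H1 breaks. What happens here is a carbon-hydrogen cleavage at rhodium in which a bound carboxylate takes the hydrogen. An arrow in the drawing shows a ligand atom that lends electrons to the metal, and neighbouring carbons with arrows are held side-on as one unit. A neural network potential named OrbMol v2 produced both geometries and energies. The ligands of Rh2 at the start include pentamethylcyclopentadienyl and acetate. The acetate sits on the metal through O5, and O6 is its carbonyl oxygen. Rh2 also holds N4 of a triazine ring, which is fused to a ring carrying a sulfur atom and methyl groups. On the carbon next to N4 sits a pyridine ring, whose own nitrogen stays off the metal and whose C1 carries H1. After the step, C1 and N4 both sit on Rh2 in one chelate ring, and acetic acid remains on the metal through O5, now its carbonyl oxygen. The ring of methylated carbons stays on Rh2 from start to end.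

The drawing gives connections and leaves distances, angles and energies open. Does the acetate enter as a chelate? The start is the form with one arm of the carboxylate free, and the cost of reaching it from the chelate is not counted. What charge does the complex carry? The whole carries a single positive charge overall, with no counterion. Where does C1 stand at the start? At the start C1 is within reach of Rh2, a contact that is not drawn. How do the reacting bonds move along the path? In the first minimum Rh2-C1 is 2.59 Å, at the transition state 2.20 Å, in the second minimum 2.01 Å. C1-H1 is 1.09 Å in the first minimum and 1.31 Å in the transition state. H1-O6 is 1.33 Å at the transition state and 0.98 Å in the second minimum. Does H1 travel in a line between C1 and O6? The angle C1-H1-O6 is 166° at the transition state. Do O5 and N4 keep their hold on the metal? Rh2-O5 moves from 2.07 Å in the first minimum to 2.11 Å at the transition state and to 2.18 Å in the second minimum. Rh2-N4 is 2.29 Å in the first minimum, 2.29 Å in the transition state and 2.27 Å in the second minimum. What angles frame the new bond at the metal? At the saddle point the angle N4-Rh2-C1 is 76°, in the second minimum 79°. The angle O5-Rh2-C1 is 93° in the transition state.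

OrbMol v2 aims to copy ωB97M-V/def2-TZVPD; a small network trained at that level on similar steps corrected its electronic energies. The electronic energies contain no zero-point energy, and a hydrogen moves in this step. What does the path cost in energy? Energies are gas-phase electronic energy, counted from the starting minimum. The path crosses a saddle point 8.9 kcal/mol above the start. One starting conformer lies behind the barrier. Where does the step end? The second minimum sits 9.6 kcal/mol below the first. Just this one step of the cycle was computed.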